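In `COC[N:4]=[N+:9]=[N-:1].C[C:6](C(=O)C(F)(F)F)=[CH2:8]>>COC[N:4]1[N:9]=[N:1][C@:6](C)(C(=O)C(F)(F)F)[CH2:8]1` two bonds have to be made, N4-C8 and N1-C6, and no bond has to go entirely. Now the partners. The left-hand molecule is an azide: a chain of three nitrogens, N4, N9 and N1, drawn with a positive charge on the central N9 and a negative charge on the end atom N1. N4, at the other end of the chain, carries a methoxymethyl group, whose methylene carbon is the atom attached to it. The right-hand molecule is an alkene with two different ends. C8 is a plain methylene end. C6 holds a methyl group and a carbonyl group, and the carbonyl carbon carries a trifluoromethyl group. At the transition state that carbonyl group is s-cis: its oxygen is on the same side of its bond to C6 as the double bond C8-C6. Along the way, N4-N9 drops to a single bond, and C8-C6 drops to a single bond. What is new in the product is a ring of five atoms, closed through the two new bonds and free of formal charges, and C6 is now a saturated carbon bearing N1.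

For this reaction's class there is a card (the numbers of one class's reactions, counted together), made from 35 reactions that we computed ourselves; as drawn, each is a 1,3-dipolar cycloaddition of an azide to an alkene; these reactions all pair an azide with 1,1-dicyanoethene or a 1,1-disubstituted alkene; of each the card counts the path that bonds the substituted carbon of the alkene to the terminal nitrogen of the azide. Energies are electronic energies at ωB97M-V/def2-TZVP//B3LYP-D3(BJ)/def2-SVP in the gas phase; a barrier counts from the separated molecules. The card's barriers: median 17.1 kcal/mol; eight in ten from 15.1 kcal/mol to 22.0 kcal/mol. For a member left out, the estimate by the others' median lies 2.6 kcal/mol from its calculated barrier on the mean; it comes within two kcal/mol for 51% of the members. Made without this reaction, the estimate is 17.1 kcal/mol. This reaction's calculated barrier is 15.2 kcal/mol. Against the card's middle eight tenths this barrier lies at the span's lower edge, within 0.1 kcal/mol of that end. At 1.9 kcal/mol too high, the estimate's miss is smaller than the card's mean error of 2.6 kcal/mol. At the saddle point, in eight of ten of the card's reactions N4-C8 measures between 1.92 Å and 2.16 Å; the card's estimate is 2.04 Å, the calculated length 1.99 Å; in eight of ten of the card's reactions N1-C6 measures between 2.17 Å and 2.38 Å; the card's estimate is 2.25 Å, the calculated length 2.35 Å. Which of the two forming bonds is the longer, the estimate has right: N1-C6.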